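The starting material `C[C:9](C)([OH:6])[NH:1][C:4](=O)O` carries a lot on one carbon. C9 holds two methyl groups, the hydroxyl oxygen O6 and the nitrogen N1. N1 keeps one hydrogen and is also bonded to C4, the carbon of a carbamic acid group, which has a doubly bonded oxygen and a hydroxyl group of its own. The products are `C[C:9](C)=[NH:1]` and `O=[C:4](O)[OH:6]`.

Comparing the two sides of the arrow gives the bookkeeping. The hydroxyl group on O6 changes its partner carbon. C4-O6 forms, so C4 ends up with three oxygens around it. N1-C4 breaks, which frees the nitrogen from the acid group. C9-O6 breaks, and C9-N1 rises to a double bond, so the carbon with the two methyl groups ends as an imine carbon. O6 holds on to its own hydrogen throughout, and so does N1.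

The four reacting atoms are C9, O6, C4 and N1. At the saddle point the reacting atoms form a ring of four atoms.

For someone who reads such numbers as a user, two things are open. How high is the barrier for this swap? And how much does the number move when the same geometries are handed to another functional and another basis set?

A word on conventions comes ahead of any energy: the level is B3LYP-D3(BJ)/def2-SVP in the gas phase and the energies are given in electronic energy, unless something else is named; a barrier is counted from the minimum at the reactant end of the path.

For the climb to the saddle point the calculation gives a 64.8 kcal/mol barrier in electronic energy above the minimum at the reactant end of the path at B3LYP-D3(BJ)/def2-SVP in the gas phase. With the other levels set beside it, on the geometries optimised at B3LYP-D3(BJ)/def2-SVP, the saddle point's and those of the minima on both sides, the barrier in electronic energy above the minimum at the reactant end of the path in the gas phase comes to 65.0 kcal/mol at B3LYP/def2-SVP, 68.6 kcal/mol at M06-2X/def2-TZVP, 64.9 kcal/mol at ωB97M-V/def2-TZVP and 64.8 kcal/mol at B3LYP-D3(BJ)/def2-SVP.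

What about the energy of the two products against the starting material? At the geometry's own level the calculation gives a reaction energy of 4.2 kcal/mol in electronic energy between the minima at the two ends of the path at B3LYP-D3(BJ)/def2-SVP in the gas phase. The same functional stripped of its correction term gives a reaction energy of 1.9 kcal/mol in electronic energy between the minima at the two ends of the path at B3LYP/def2-SVP//B3LYP-D3(BJ)/def2-SVP in the gas phase. The next functional in the series gives a reaction energy of 7.8 kcal/mol in electronic energy between the minima at the two ends of the path at M06-2X/def2-TZVP//B3LYP-D3(BJ)/def2-SVP in the gas phase. The remaining one gives a reaction energy of 6.6 kcal/mol in electronic energy between the minima at the two ends of the path at ωB97M-V/def2-TZVP//B3LYP-D3(BJ)/def2-SVP in the gas phase.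

Now back to the barrier, and to the shifts against the geometry's own level, in the same order. According to the calculation, going from B3LYP-D3(BJ)/def2-SVP to B3LYP/def2-SVP//B3LYP-D3(BJ)/def2-SVP, in electronic energy in the gas phase, moves the barrier, counted from the minimum at the reactant end of the path, by 0.2 kcal/mol, which counts as about the same. Next in line, going from B3LYP-D3(BJ)/def2-SVP to M06-2X/def2-TZVP//B3LYP-D3(BJ)/def2-SVP, in electronic energy in the gas phase, raises the barrier, counted from the minimum at the reactant end of the path, by 3.9 kcal/mol. For the remaining functional, going from B3LYP-D3(BJ)/def2-SVP to ωB97M-V/def2-TZVP//B3LYP-D3(BJ)/def2-SVP, in electronic energy in the gas phase, moves the barrier, counted from the minimum at the reactant end of the path, by 0.2 kcal/mol, which counts as about the same.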